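The forecaster could see the structures, the bonds that change, the level and the medium; it could see no number of the calculation. The reaction as drawn is `O=S(=O)(c1ccccc1)/[CH:2]=[CH:9]/[CH:8]=[CH2:4].FC(F)[CH:5]=[O:3]>>O=S(=O)(c1ccccc1)[C@H:2]1[CH:9]=[CH:8][CH2:4][O:3][C@H:5]1C(F)F`. The step drawn here, read from left to right, is a hetero-Diels-Alder reaction of a diene with a heterodienophile. Partner A is `[CH2:4]=[CH:8]/[CH:9]=[CH:2]/S(=O)(=O)c1ccccc1`, which bears C2, C4, C8 and C9, and partner B is `[O:3]=[CH:5]C(F)F`, which bears O3 and C5.

The chain of partner A runs C2, C9, C8, C4. C2 bears the phenylsulfonyl group, and C4 is the methylene end. The aldehyde carbon C5 bears the difluoromethyl group. Two bonds form, C2-C5 and C4-O3, and the product is a six-membered ring that holds one oxygen. C5-O3 drops to a single bond, C9-C8 rises to a double bond, and C2-C9 and C8-C4 drop to single bonds.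

How high should the barrier be? The forecaster reasoned that both partners were electron-poor. It thought the phenylsulfonyl group would drain the diene. The forecaster argued that the difluoromethyl group and the carbonyl should make the aldehyde strongly electrophilic but weakly donating. The forecaster judged this pairing mismatched and expected neither frontier orbital gap to be small. It reasoned that the mismatch should raise the barrier. The forecaster also thought the small aldehyde with its reactive carbonyl should keep the height from being extreme.

What should the two forming bonds look like? The forecaster thought C5 the most electrophilic centre. It reasoned that C2-C5 should be the further advanced of the two. The forecaster expected C4-O3 to lag and to sit further out, since oxygen should complete its bond to carbon later.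

What kind of transition state should this be? The forecaster concluded that the mismatched pairing should give a transition state that is central.

Now the energies. Unless something else is named, an energy here is an electronic energy at ωB97M-V/def2-TZVP on geometries from B3LYP-D3(BJ)/def2-SVP in the gas phase and a barrier is counted from the separated molecules. What does it cost the partners to reach the transition state, and what do they get back? The 26.8 kcal/mol of electronic energy to distort partner A, the 13.9 kcal/mol of electronic energy to distort partner B and the electronic interaction energy of -29.7 kcal/mol between them add up to the barrier of 11.0 kcal/mol in electronic energy above the separated molecules at B3LYP-D3(BJ)/def2-SVP in the gas phase. The electronic distortion energy of partner A at B3LYP-D3(BJ)/def2-SVP in the gas phase, 26.8 kcal/mol, is larger than that of partner B, 13.9 kcal/mol.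

Does a continuum medium shift that value? Going from the gas phase to the SMD (solvation model based on density) continuum model of acetonitrile at B3LYP-D3(BJ)/def2-SVP, in electronic energy, moves the barrier, counted from the separated molecules, by 0.4 kcal/mol: the two values count as about the same. For the other medium, going from the gas phase to the SMD (solvation model based on density) continuum model of toluene at B3LYP-D3(BJ)/def2-SVP, in electronic energy, moves the barrier, counted from the separated molecules, by 0.6 kcal/mol: the two values count as about the same.

How high is the climb across the methods? Keeping the structures of the saddle point and of the minima on both sides as B3LYP-D3(BJ)/def2-SVP gave them, the barrier in electronic energy above the separated molecules in the gas phase is 11.0 kcal/mol at B3LYP-D3(BJ)/def2-SVP, 14.8 kcal/mol at M06-2X/6-31G(d), 19.3 kcal/mol at M06-2X/def2-TZVP, 22.1 kcal/mol at ωB97X-D/def2-TZVP and 19.6 kcal/mol at ωB97M-V/def2-TZVP. The blind forecast of 27.0 kcal/mol for the barrier in electronic energy above the separated molecules at ωB97M-V/def2-TZVP//B3LYP-D3(BJ)/def2-SVP in the gas phase was 7.4 kcal/mol too high. The step as a whole comes out at a reaction energy of -33.6 kcal/mol between the separate, relaxed molecules of the two sides, in electronic energy at ωB97M-V/def2-TZVP//B3LYP-D3(BJ)/def2-SVP in the gas phase.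

And the forming bonds at the transition state? The optimised structure has a C2-C5 distance of 2.09 Å at the transition state. The forecast of 2.05 Å for C2-C5 was 0.04 Å too short, which counts as a hit. Across the carbon-oxygen gap, the same structure has a C4-O3 distance of 1.99 Å. The forecast of 2.30 Å for C4-O3 was 0.31 Å too long. The ring closes at a C2-C5 distance of 1.55 Å at the product end of the path and a C4-O3 distance of 1.42 Å.

Where has the charge gone? By bond order is meant the Wiberg bond order in the IAO basis, by charge the IAO charge, at B3LYP-D3(BJ)/def2-SVP. Partner A has given up 0.17 e of charge at the transition state, and partner B has taken up 0.17 e of charge at the transition state. Partner A shows -0.25 e on C4 at the reactant end of the path and -0.11 e on C4 at the transition state. Partner B shows 0.26 e on C5 at the reactant end of the path and 0.14 e on C5 at the transition state.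

What has happened to the bonds themselves? The two new links carry a bond order of 0.43 for C2-C5 and a bond order of 0.37 for C4-O3. The chain of partner A has a bond order of 1.38 for C2-C9, a bond order of 1.45 for C8-C4 and a bond order of 1.44 for C9-C8. The carbonyl of partner B has a bond order of 1.47 for C5-O3.

The remaining question is the look of the transition state. The path has a single stage, and along the path C2-C5 and C4-O3 change together. C2-C5 stands at 44% of its change in bond order at the transition state, and C4-O3 stands at 39% of its change in bond order. The two forming bonds have made 42% of their change in bond order on average. The blind forecast that the transition state would be central holds: the saddle point is central.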